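The atoms that react in `c1coc([CH2:5][CH2:9][O:8][CH:4]=[O:2])n1` lie along a short chain with a ring at one end and a formyl group at the other. C5 is a methylene carbon bonded directly to a ring carbon of an oxazole. That ring has five atoms, and the ring carbon bearing C5 stands between the ring oxygen and the ring nitrogen. The other two ring carbons carry hydrogen alone. C9, the second methylene carbon, is bonded to C5 and to the ester oxygen O8. O8 is also bonded to C4, the formyl carbon, which bears one hydrogen atom and the carbonyl oxygen O2. The chain between the ring and O8 has no branch: C5 and C9 each carry two hydrogen atoms, and one of those on C5 is H5. As drawn, the whole step is `c1coc([CH2:5][CH2:9][O:8][CH:4]=[O:2])n1>>[OH:2][CH:4]=[O:8].c1coc([CH:5]=[CH2:9])n1`. As drawn, from left to right, this step is an ester pyrolysis (syn elimination of an acid from a carboxylic or carbonic ester).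

One molecule goes in and two come out: formic acid, `[O:8]=[CH:4][OH:2]`, and the vinyl oxazole `[CH2:9]=[CH:5]c1ncco1`. Read bond by bond, the drawing asks for one new bond and two broken ones. H5-O2 forms, so H5 ends on the former carbonyl oxygen. H5-C5 breaks, and C9-O8 breaks, which frees the ester oxygen from the chain. Three further bonds change order. C5-C9 rises to a double bond, giving the vinyl group on the ring carbon. O8-C4 rises to a double bond, and C4-O2 drops to a single bond, so the two oxygens of the formyl unit exchange roles: O8, the singly bonded oxygen of the ester, becomes the carbonyl oxygen of the acid, and O2 becomes its hydroxyl oxygen. The oxazole ring appears unchanged on both sides of the arrow, and the hydrogen atom on C4 stays where it is. H5 moves between C5 and O2, atoms separated by C9, O8 and C4 in the chain of the reactant. At the saddle point the reacting atoms H5, C5, C9, O8, C4 and O2 form a ring of six atoms.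

Energies are electronic, at B3LYP-D3(BJ)/def2-SVP in the gas phase, counted from the minimum at the reactant end of the path; how far a bond has come means the share made of its change in Wiberg bond order between the path's two ends. 43.8 kcal/mol up to the saddle point, +10.8 kcal/mol from end to end of the path. The saddle point in numbers: H5-O2 1.21 Å (bond order 0.45), H5-C5 1.42 Å (bond order 0.37) and C9-O8 1.84 Å (bond order 0.49). There the three forming and breaking bonds have come 54% of their way on the mean; in its class, 208 steps computed alike, the median is 53% and eight of ten lie between 50% and 55%: this step lies at the upper edge of that span, within a point of its end. Up to a reaction energy of +8.8 kcal/mol, their median, these steps make up the less uphill half, with saddle points at a median of 52%; the other half at 53%: within a point of each other: in this class the two halves do not part; this step is of the more uphill half. Three classes computed alike, in the order of their median reaction energies, each with that median and with the median of how far the bonds have come at its saddle points: a diimide reduction of an alkene, 231 steps: -71.4 kcal/mol, 21%; a 1,3-shift of boron from carbon to oxygen in an alpha-boryl ketone, 59 steps: -13.4 kcal/mol, 52%; this step's class, 208 steps: +8.8 kcal/mol, 53%. In this step's class the bonds have come within 3 points of the class's median in eight of ten or more of the steps: so much to allow for on a next step of the class.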